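Question: for the step drawn here, how far along its path does the saddle point lie, how does that go with the reaction energy, and does this step go with its class?

At the reactant end of the path, before any bond has started to change, stands the tetrazole `Fc1ccccc1-[n:8]1[n:1][n:6][c:4](C(F)(F)F)[n:9]1`. With both products written out, the step is `Fc1ccccc1-[n:8]1[n:1][n:6][c:4](C(F)(F)F)[n:9]1>>Fc1ccccc1[N-:8][N+:9]#[C:4]C(F)(F)F.[N:1]#[N:6]`. As drawn, from left to right, this step is a loss of dinitrogen from a 2,5-disubstituted tetrazole to a nitrile imine.

The reactant holds one five-membered ring of four nitrogen atoms and one carbon atom, and a second ring, a benzene ring, hangs from it. Going round the tetrazole ring from the nitrogen that bears the benzene ring, the atoms are N8, N1, N6, C4 and N9, and N9 is bonded to N8 again. N8 carries the fluorophenyl group, whose fluorine stands on the ring carbon next to the carbon attached to N8. C4 carries the trifluoromethyl group. N1, N6 and N9 carry no substituent. On one side of the ring, N9 alone stands between N8 and C4; on the other side stand N1 and N6.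

Two bonds break in this step, and no new bond forms. C4-N6 breaks. N8-N1 breaks. These two bonds are the ones that tie the pair N1 and N6 to the rest of the ring, so the ring opens and that pair leaves as the molecule `[N:1]#[N:6]`, in which N1-N6 is drawn as a triple bond. What remains is the open chain `Fc1ccccc1[N-:8][N+:9]#[C:4]C(F)(F)F`, with the atoms in the sequence N8, N9, C4. N8 and N9 are bonded in the ring and stay bonded in the chain. In that chain N8 is drawn with a negative formal charge and still carries the fluorophenyl group; N9 is drawn with a positive formal charge; C4-N9 is drawn as a triple bond, and C4 still carries the trifluoromethyl group. One molecule thus gives two. What remains to be asked is how far the two breaking bonds have come at the saddle point.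

Energies are electronic, at B3LYP-D3(BJ)/def2-SVP in the gas phase, counted from the minimum at the reactant end of the path; how far a bond has come means the share made of its change in Wiberg bond order between the path's two ends. 37.1 kcal/mol up to the saddle point, +16.7 kcal/mol from end to end of the path. The saddle point in numbers: C4-N6 1.77 Å (bond order 0.53) and N8-N1 2.31 Å (bond order 0.24). 71%: so far, on the mean, the two breaking bonds have come at the saddle point; over 74 steps of the class, computed alike, the median is 68%, and the middle eight tenths run from 67% to 71%: this step lies at the upper edge of that span. Cut in two at their median reaction energy, +20.4 kcal/mol, these steps part so: the less uphill half has its saddle points at a median of 68%, the other half at 69%: in this class the two halves do not part clearly; this step is of the less uphill half. The 87 classes computed alike, cut in three by their median reaction energies: in the most downhill third (-107.9 kcal/mol to -31.5 kcal/mol) the classes' saddle points lie at a median of 27%, in the middle third at 39%, in the third at the uphill end (-9.5 kcal/mol to +39.7 kcal/mol) at 51%; this step's class, at +20.4 kcal/mol, is of the last third; for related steps textbooks know this direction, the more downhill the earlier the saddle point, as the Hammond postulate.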